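The reactant `O=[C:8]1[N:6]=N[C:5](O)=[C:2]1O` is a ring of five atoms. C8 carries the carbonyl oxygen and is joined to N6 on one side and to C2 on the other. C2 and C5 each bear a hydroxyl group and are drawn with a double bond between them. N6 is doubly bonded to the other nitrogen, which in turn is attached to C5.

What has to happen to reach `O=[C:8]=[C:2](O)[C:5]1(O)N=[N:6]1`? C8-N6 breaks and C5-N6 forms. C5 then sits with both nitrogens in a ring of three atoms and keeps its hydroxyl group. C5-C2 drops to a single bond. C8-C2 rises to a double bond, so C8 ends doubly bonded both to its oxygen and to C2. The reacting atoms C8, N6, C5 and C2 form a ring of four atoms at the transition state.

What would one expect from the structures alone? The forecaster reasoned that a planar, conjugated ring is given up for a small ring beside a ketene unit that has lost the conjugation. The step should therefore cost much energy, and the forecaster inferred that the transition state would lie late. The forecaster pictured the bond from the carbonyl carbon to nitrogen opening before the new bond closes, with the azo group expected to carry the developing electron density. It reasoned that N6 would swing onto C5 only once the ring had opened considerably. From this the forecaster concluded that the path would run in two stages through a single transition state. The forecaster thought that the loss of conjugation and the closing of the small ring should make the barrier high.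

Two conventions come ahead of the path itself: energies are given in electronic energy at B3LYP-D3(BJ)/def2-SVP in the gas phase, unless something else is named, and a barrier is counted from the minimum at the reactant end of the path. Also, by bond order is meant the Wiberg bond order in the IAO basis.

Where do N6 and its two carbon neighbours stand near the reactant end? In the calculation, 23% into the stretch of the path in which the bonds change, the electronic energy at B3LYP-D3(BJ)/def2-SVP in the gas phase stands at 27.3 kcal/mol above the minimum at the reactant end of the path; C5-N6 is 2.18 Å long (bond order 0.04), C8-N6 is 1.92 Å long (0.63).

The next thing to look at is the region around the top of the profile, where N6 lies between C8 and C5. There, 74% into that stretch the energy stands at 55.8 kcal/mol; C5-N6 is 1.85 Å long (bond order 0.52), C8-N6 is 2.39 Å long (0.15).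

Which of the two bonds to N6 changes ahead of the other? On the sequence, the blind forecast that C8-N6 would change before C5-N6 along the path holds: along the path C8-N6 changes before C5-N6.

Is there a separate ring-opened stretch on the way? The forecast that the path would run in two stages does not hold: the path runs in one stage.

Where on this path does the saddle point fall? The optimised path shows that the transition state lies at 71% of the stretch of the path in which the bonds change. Regarding its position, the blind forecast that the transition state would be late holds: judged by how far the bond changes have come, the transition state is late.

How high is the climb? The path's own top corresponds to a barrier of 55.9 kcal/mol in electronic energy above the minimum at the reactant end of the path at B3LYP-D3(BJ)/def2-SVP in the gas phase. The single-point energy on the same geometries yields a barrier of 56.9 kcal/mol in electronic energy above the minimum at the reactant end of the path at ωB97M-V/def2-TZVP//B3LYP-D3(BJ)/def2-SVP in the gas phase. For the height, the blind forecast of 48.0 kcal/mol for the barrier in electronic energy above the minimum at the reactant end of the path at B3LYP-D3(BJ)/def2-SVP in the gas phase was 7.9 kcal/mol too low.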